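`[C:2](=O)([c:1]1oc([n:7][c:6]1-[c:5]1[c:9]([Cl:4])ccc[cH:3]1)C)N1CCN(c2cc(ccc2C)C)CC1`

A: The part that moves is the bond C6-C5, which joins an oxazole ring to a chlorophenyl ring. Here is the whole molecule: `[C:2](=O)([c:1]1oc([n:7][c:6]1-[c:5]1[c:9]([Cl:4])ccc[cH:3]1)C)N1CCN(c2cc(ccc2C)C)CC1`

B: What sits on either side of that bond?

A: Around C6-C5, C9 bears a chlorine, C3 bears a hydrogen, C1 bears an acyl carbon and N7 is bare. C2 is an amide carbon, bonded to a carbonyl oxygen and to a nitrogen of a piperazine ring, and the far nitrogen of that ring carries a dimethylphenyl ring. The oxazole also bears a methyl group on the carbon between its oxygen and N7.

B: What does the motion look like?

A: The motion is the passage of two linked aromatic rings through one plane. The finish is drawn like the outset, with every bond kept. The origin of both energies and geometries is a neural network potential named OrbMol v2.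

B: Which edge meets which?

A: In the flat form C1 lines up with C3, and N7 with C9. A second flat form, C1 beside C9, was left out.

B: The forecaster saw only the drawing and the motion, and noted a single substituent flanking the bond on each ring. The rings were judged to sit well twisted at the start, as the chlorine found no comfortable place near the oxazole and the amide carbon wanted room, with sterics beating the pull of conjugation. The chosen flat form looked the easier of the pair, for the chlorine faced bare N7 and met only a mild electrostatic repulsion between lone pairs. H3 facing C2 looked the tighter contact, though the outward splay of the exocyclic bonds on the oxazole seemed to relieve both edges. The forecaster also let the amide turn out of the oxazole plane, carrying its oxygen and nitrogen away from H3, and let the angles at C5 and C6 open a little. Regained conjugation was taken to pay back part of the strain. The barrier was therefore placed in the middle, under that of a doubly ortho-blocked biaryl and above that of an unhindered one.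

A: Now the calculation. Gas-phase electronic energy is meant, measured from the first minimum, unless noted. The passage takes a climb of 5.1 kcal/mol in electronic energy to the saddle point. One initial conformer lies behind the barrier.

B: And the verdict on the forecast?

A: The guess of 6.5 kcal/mol for the barrier in electronic energy ended up 1.4 kcal/mol too high. The same passage carries a free energy barrier of 5.7 kcal/mol at 298 K (low modes after Grimme).

B: Where does the step end?

A: The step ends 1.1 kcal/mol above its start in electronic energy. The free energy of the step at 298 K comes to 0.8 kcal/mol. The finish then faces a return barrier of 4.0 kcal/mol in electronic energy.

B: What stands behind those figures?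

A: The potential imitates ωB97M-V in def2-TZVPD.

B: How do the rings turn?

A: The twist of one ring against the other is about 60° at the outset, 2° at the top and about 60° at the finish. The guess for the twist at the start, 58°, lay about 2° too narrow. The torsion angle C1-C6-C5-C9 measures 180° at the top.

B: What meets on each edge?

A: On the edge where C1 faces C3, the closest contact at the top is C2···H3 at 2.35 Å. At the top, where N7 meets C9, N7···Cl4 is down to 2.93 Å.

B: And the bond and the angle beside it?

A: At the top C6-C5 measures 1.48 Å; it is 1.47 Å at the outset and 1.47 Å at the finish. The angle C1-C6-C5 reads 129° at the top, against 129° at the outset and 128° at the finish.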